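Start with the drawn reactant, `C=[C:6]([O:2]C)/[CH:8]=[O+:9]\[C-:3](C)C`. C3 carries two methyl groups and a formal negative charge, and it is bonded to O9, which carries the formal positive charge. O9 is double-bonded to C8, and C8 is attached to C6. C6 holds a terminal methylene group through a double bond and also the methoxy oxygen, O2. In the product, `C=[C:6]=[CH:8][O:9][C:3](C)(C)[O:2]C`, that methoxy group has moved: O2 now sits on C3, next to the two methyl groups and O9, while C6 is left as the middle carbon of an allene.

Reading the two drawings side by side gives the list of changes. C3-O2 forms. O2-C6 breaks. C8-C6, drawn single in the reactant, rises to a double bond, and C8-O9 drops to a single bond. The atoms involved, C3, O9, C8, C6 and O2, close a ring of five atoms at the transition state, and the methoxy oxygen is handed across it from one carbon to the other.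

What does the oxygen look like while it is between its two carbons? How tightly is it held on each side? The optimised saddle point has 1.63 Å for C3-O2 and 1.56 Å for O2-C6 at the transition state. For reference, the old bond starts out with O2-C6 measuring 1.39 Å at the reactant end of the path, and the new bond ends with C3-O2 measuring 1.40 Å at the product end of the path.

Lengths alone leave open how far each bond has come, which is a matter for bond orders; charges are IAO charges and bond orders are Wiberg bond orders in the IAO basis, at B3LYP-D3(BJ)/def2-SVP. On that count, C3-O2 has covered 66% of the way to its product bond order at the transition state, whereas O2-C6 has covered 26% of the way to its product bond order. Put as a comparison, at the transition state, C3-O2 is further along than O2-C6. Where does that place the saddle point between the two ends? By the computed bond orders, the two forming and breaking bonds have made 46% of their change in bond order on average at the transition state, and the transition state is central.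

Does the carbon that receives the oxygen behave like the carbanion it is drawn as? The population analysis shows a charge of 0.18 e on C3 at the reactant end of the path and then a charge of 0.42 e on C3 at the transition state.

What remains is the price of the move and where it ends. A word on conventions: unless something else is named, an energy here is an electronic energy at M06-2X/def2-TZVP on geometries from B3LYP-D3(BJ)/def2-SVP in the gas phase, and a barrier is counted from the minimum at the reactant end of the path. The methoxy shift comes with a barrier in electronic energy above the minimum at the reactant end of the path at M06-2X/def2-TZVP//B3LYP-D3(BJ)/def2-SVP in the gas phase that comes to 18.4 kcal/mol. Going on to the allenyl ether, the calculation gives a reaction energy of -38.9 kcal/mol in electronic energy between the minima at the two ends of the path at M06-2X/def2-TZVP//B3LYP-D3(BJ)/def2-SVP in the gas phase.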